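How high is the barrier for this ring? I turn to the drawing.

`[CH2:1]1[CH2:8][C@@H:6]([O:5]C)[CH2:7][CH2:2][C@@H:4]1[NH:3]C(=O)c1n[nH]cc1NC(c1oc2ccccc2c1)=O`

The origin of both energies and geometries is OrbMol v2, a neural network potential.

I start with the ring. C6-C7-C2-C4-C1-C8 closes on itself, every member a carbon, and this loop is the part that folds. No bond forms or breaks: this is a cyclohexane ring leaving its chair. Now I check what sits on it. C6 holds one hydrogen and O5, and O5 carries a methyl group, which makes a methoxy group. C4 stands straight across the ring from C6. It holds one hydrogen and N3. C7, C2, C1 and C8 are plain methylene carbons, and they carry hydrogens alone.

I follow the arm from N3. N3 belongs to an amide, and the carbonyl carbon of that amide sits on a pyrazole. The pyrazole holds a second amide on its neighbouring carbon, and that amide ends in a benzofuran. The arm is long, yet it touches the ring only at C4. Both C6 and C4 are drawn as stereocentres, and the drawing fixes how their groups relate. It leaves the ring's shape open.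

I put my questions down. Where do O5 and N3 stand in the chair? Is this chair sure to be the ring's best one? What shape waits at the end of the step? How far does the pucker travel? How high does the ring go, and where does it finish? Does it reach the other chair?

I take them in order. In the chair, O5 on C6 is axial and N3 on C4 is axial. A chair with an axial group need not be the lower of the ring's two chairs. From the chair the ring moves to a twist-boat. The total pucker of the ring moves from 0.57 Å through 0.57 Å at the top to 0.76 Å.

Now I turn to the energies. Barriers start from the first minimum, as gas-phase electronic energy, if nothing else is said. From the chair to the top, I get an 11.1 kcal/mol barrier in electronic energy. The path was traced from one starting conformer. I also write down 11.1 kcal/mol as the free energy of activation at 298 K (Grimme's treatment of low modes). Counted from the start, the final form is 5.9 kcal/mol higher in electronic energy. I add 5.2 kcal/mol in electronic energy for the reverse step. The potential approximates ωB97M-V/def2-TZVPD. The free energy of the step at 298 K comes to 5.7 kcal/mol. The step ends short of the inverted chair, which was not calculated.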